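Two groups are attached to the pyridine ring on the left of this step: a tert-butoxy group on the ring carbon next to the ring nitrogen and, para to that carbon, a five-membered heterocycle made of two carbons, two oxygens and one nitrogen: `CC(C)(C)Oc1cc[c:9](-[c:7]2[n:1][o:2][c:6](=O)[o:3]2)cn1>>CC(C)(C)Oc1cc[c:9]([N:1]=[C:7]=[O:3])cn1.O=[C:6]=[O:2]`. As drawn, from left to right, this step is a loss of carbon dioxide from a dioxazolone to an isocyanate (the Lossen type).

C9 is the pyridine carbon that carries the heterocycle. Each of its two ring neighbours bears a hydrogen, and one of them stands between C9 and the pyridine nitrogen. C7 is the point of attachment on the heterocycle: it is bonded to C9, to the nitrogen N1 and to the oxygen O3. N1 is bonded in turn to the second ring oxygen, O2. C6 closes the ring between O2 and O3 and also carries a carbonyl oxygen with no label. The right side holds two molecules. One is the pyridine with an isocyanate group on C9, `CC(C)(C)Oc1cc[c:9]([N:1]=[C:7]=[O:3])cn1`, in which the chain runs from C9 through N1 and C7 to O3. The other is carbon dioxide, `O=[C:6]=[O:2]`, with C6 as its carbon, bonded to O2 and to the unlabelled oxygen. C9-N1 is the new bond. C9-C7 breaks, so C9 passes from C7 to N1. N1-O2 breaks, and C6-O3 breaks as well. C7-O3 rises to a double bond, and O2-C6 rises to a double bond.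

The comparison is of electronic energies in the gas phase; the two levels differ in how the energy is computed, not in the structures: the geometries are those of B3LYP-D3(BJ)/def2-SVP; by reaction energy is meant the difference between the separate, relaxed molecules of the two sides. At M06-2X/def2-TZVP this step's reaction energy is -37.6 kcal/mol; at ωB97M-V/def2-TZVP it is -35.9 kcal/mol; that is a shift of +1.7 kcal/mol. Within the class, over 256 counted steps, the shift has its median at +1.6 kcal/mol; +1.4 kcal/mol to +1.9 kcal/mol holds eight of ten; this step is among those counted and lies inside that span. For a further step of this class, add 1.6 kcal/mol to the value at M06-2X/def2-TZVP, and the result estimates that step's reaction energy at ωB97M-V/def2-TZVP, usually to within 0.3 kcal/mol, as far as that span reaches from the median; the margin is on the shift between the two levels alone, not on how accurate either level is. This step by the rule: -37.6 kcal/mol plus 1.6 kcal/mol comes to -36.0 kcal/mol; the value computed at ωB97M-V/def2-TZVP is -35.9 kcal/mol, a gap of 0.1 kcal/mol, inside the margin.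

How often such an estimate holds was counted on some computed cases of the class; for further cases it may hold less often.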